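Let us put the step on the board and take it slowly: `C[CH2:8][NH:6]/[N:7]=[N:5]/N>>C[CH2:8][N:7]([N:5]=[NH2+])[NH-:6]`.

On seeing these structures the forecaster thought of an ethyl group moving from one nitrogen to its neighbour. The forecaster pictured C8 bridging N6 and N7 in a three-membered arrangement on the way across.

Before we follow that thought, let us read the drawing itself. On the left we have a chain of four nitrogens. C8 of the ethyl group is bound to N6, N6 is joined to N7, and N7 is doubly bonded to N5. N5 is singly bonded to the terminal nitrogen. On the right C8 is bound to N7, N6 carries a formal negative charge, and the terminal nitrogen carries a formal positive charge and a double bond to N5. So C8-N7 forms, C8-N6 breaks, and N7-N5 drops to a single bond. The hydrogens stay on the atoms that hold them, and the methyl end of the ethyl group simply rides along.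

Now back to the forecaster's reasoning. The forecaster reasoned that a primary alkyl carbon would offer no help in carrying positive charge across the gap. It argued that the lone pair on N7 would be tied up in the azo pi bond and so would overlap poorly with the migrating carbon, but the premise is mistaken: that lone pair lies in the plane of the azo group, orthogonal to the pi bond. The forecaster judged that separated charges on so short a chain would make the step strongly uphill. The barrier was expected to be that of a high-energy alkyl migration. It reasoned that a step of this kind should have a transition state resembling the product, and so expected a late transition state. C8-N6 should be largely broken, and C8-N7 should be substantially formed. The forecaster expected C8-N7 to be the shorter of the two.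

Now we turn to the calculated path. The path has a single stage. We start with the bond that has to break, C8-N6 measuring 1.46 Å at the reactant end of the path. Moving along to the saddle point, the optimised structure has C8-N6 measuring 2.10 Å at the transition state. Staying with this bond, the forecast of 2.05 Å for C8-N6 was 0.05 Å too short, which counts as a hit. For the bond that is being made, the same structure has C8-N7 measuring 1.94 Å. The forecast of 1.85 Å for C8-N7 was 0.09 Å too short, which counts as a hit. Let us write the two distances side by side on the board. C8-N6 at the transition state, 2.10 Å, is longer than C8-N7, 1.94 Å. At the other end of the path we find C8-N7 measuring 1.49 Å at the product end of the path.

Now the height of the climb, and for that we need our convention on the board. What follows is electronic energy at M06-2X/def2-TZVP on geometries from B3LYP-D3(BJ)/def2-SVP in the gas phase wherever nothing else is named, with each barrier counted from the minimum at the reactant end of the path. The climb comes out as a barrier of 81.5 kcal/mol in electronic energy above the minimum at the reactant end of the path at M06-2X/def2-TZVP//B3LYP-D3(BJ)/def2-SVP in the gas phase. The blind forecast of 48.0 kcal/mol for the barrier in electronic energy above the minimum at the reactant end of the path at M06-2X/def2-TZVP//B3LYP-D3(BJ)/def2-SVP in the gas phase was 33.5 kcal/mol too low. Across the whole step the calculation gives a reaction energy in electronic energy between the minima at the two ends of the path at M06-2X/def2-TZVP//B3LYP-D3(BJ)/def2-SVP in the gas phase that comes to 22.6 kcal/mol.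

Let us go back to the saddle point and look at the electrons, with one more convention in place: by bond order is meant the Wiberg bond order in the IAO basis, by charge the IAO charge, at B3LYP-D3(BJ)/def2-SVP. The two bonds to the migrating carbon show a C8-N7 bond order of 0.39 at the transition state and a C8-N6 bond order of 0.38. Along the nitrogens we read an N6-N7 bond order of 1.29 and an N7-N5 bond order of 1.59. For the charges we set each atom beside itself. At N6 we compare -0.24 e on N6 at the reactant end of the path with -0.40 e on N6 at the transition state. At C8 the pair is -0.12 e on C8 at the reactant end of the path and -0.06 e on C8 at the transition state. At N7 the pair is -0.11 e on N7 at the reactant end of the path and 0.02 e on N7 at the transition state.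

How far have the two bonds to C8 come? C8-N7 stands at 43% of its change in bond order, and C8-N6 stands at 63% of its change in bond order. The two forming and breaking bonds have made 53% of their change in bond order on average, with a synchronicity of 0.81 at the transition state. That leaves the look of the transition state: the blind forecast that the transition state would be late does not hold: the transition state is central.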